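The groups at the reacting atoms can be read off `CC[c:6]1[n:1][n:9][cH:7][n:4][n:8]1.CO[C:5]#[CH:3]>>CC[C@:6]12[N:1]=[N:9][C@H:7]([N:4]=[N:8]1)[CH:3]=[C:5]2OC`: an ethyl group on C6 and a hydrogen on C7 of the ring, a methoxy group on C5 and a hydrogen on C3 of the alkyne.

The step drawn here, read from left to right, is a Diels-Alder reaction of an azine with an alkyne.

What are the two molecules? The azine is a six-membered ring of two carbons and four nitrogens, with C6 and C7 opposite each other. The alkyne is a methyl ether with its triple bond at the end of the chain, C5 carrying the oxygen and C3 the terminal hydrogen.

Which bonds are new? C6-C5 forms, and C7-C3 forms.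

What becomes of the bonds already there? C6-N1, C6-N8, N4-C7 and N9-C7 each drop to a single bond. N1-N9 and N8-N4 each rise to a double bond. C5-C3 is triple in the alkyne and double in the product.

What is new in the product? It is a bicycle in which three two-atom bridges span C6 and C7. Both of these are now saturated bridgeheads, C6 bearing the ethyl group and C7 its hydrogen, while C5 and C3 are the alkene carbons of one bridge.

Electronic energies in the gas phase, barriers from the separated molecules; both levels on geometries from B3LYP-D3(BJ)/def2-SVP.

This step's barrier reads 20.9 kcal/mol at B3LYP/def2-SVP and 12.9 kcal/mol at B3LYP-D3(BJ)/def2-SVP, a move by -8.0 kcal/mol.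

The median move among 182 steps of its class computed alike is -9.1 kcal/mol; eight of ten moves range from -10.9 kcal/mol to -7.2 kcal/mol: this step lies inside that span.

What carries over to a next step computed alike is the barrier at B3LYP/def2-SVP plus the class's median, with an allowance of 1.9 kcal/mol, as an estimate of the barrier at B3LYP-D3(BJ)/def2-SVP: among the steps counted the allowance covered eight of ten or more.

Left as it stands, this step's 20.9 kcal/mol at B3LYP/def2-SVP lies 8.0 kcal/mol from its barrier at B3LYP-D3(BJ)/def2-SVP; the sum comes to 11.8 kcal/mol with the median, 1.1 kcal/mol away: within the allowance.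

This step belongs to the 182 steps counted.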